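`C[C:5]([CH3:3])=[C:1](C)[C:9](c1ccc([N+](=O)[O-])cc1)=[O:7]`

Two methyl groups sit on C5 and a third sits on C1 in the ketone on the left of this reaction: `C[C:5]([CH3:3])=[C:1](C)[C:9](c1ccc([N+](=O)[O-])cc1)=[O:7]>>C[C:5](=[CH2:3])/[C:1](C)=[C:9](/c1ccc([N+](=O)[O-])cc1)[OH:7]`. The carbonyl carbon C9 carries the nitrophenyl ring and the oxygen O7. One of the methyl carbons on C5 is C3, and it carries H3. On the right, the former H3 sits on O7 as a hydroxyl group on C9, and C3 is a terminal methylene on C5. The H3-C3 bond breaks and the H3-O7 bond forms. C3-C5 rises to a double bond, C5-C1 drops to a single bond, C1-C9 rises to a double bond and C9-O7 drops to a single bond.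

As drawn, from left to right, this step is a [1,5] sigmatropic shift of hydrogen from a methyl group, cis to the carbonyl group, to the oxygen of an enone or enal, giving a dienol.

The forecaster reasoned that the hydrogen had to bridge two atoms far apart and that the chain had to fold into a near-planar ring. It thought that the reactant was probably twisted and had already paid part of that cost. The forecaster argued that the electronegative oxygen should take the hydrogen somewhat more easily than a carbon would. The forecaster reasoned that turning the ketone into an enol should cost energy. It reasoned that conjugation from the new methylene end into the nitrophenyl ring should pay part of that back. Giving up the fully substituted double bond for a terminal one should cost something again. The product was expected to lie above the reactant.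

For the numbers, energies are given in electronic energy at ωB97M-V/def2-TZVP//B3LYP-D3(BJ)/def2-SVP in the gas phase and a barrier is counted from the reactant at its lowest located minimum, unless something else is named. The saddle point stands at a barrier of 31.4 kcal/mol at ωB97M-V/def2-TZVP//B3LYP-D3(BJ)/def2-SVP in the gas phase, in electronic energy, above the reactant at its lowest located minimum. The blind forecast of 38.0 kcal/mol for the barrier in electronic energy above the reactant at its lowest located minimum at ωB97M-V/def2-TZVP//B3LYP-D3(BJ)/def2-SVP in the gas phase lies 6.6 kcal/mol over the calculated value.

Zero-point energy comes next, and with it the step has a barrier of 28.7 kcal/mol at ωB97M-V/def2-TZVP//B3LYP-D3(BJ)/def2-SVP in the gas phase, in electronic energy with zero-point energy, above the reactant at its lowest located minimum. The enthalpy of activation is the heat the molecule must take up to pass from the reactant to the saddle point at constant pressure. In those terms the calculation has a barrier of 28.0 kcal/mol at ωB97M-V/def2-TZVP//B3LYP-D3(BJ)/def2-SVP in the gas phase, in enthalpy, above the reactant at its lowest located minimum. Free energy with harmonic modes gives a barrier of 29.8 kcal/mol at ωB97M-V/def2-TZVP//B3LYP-D3(BJ)/def2-SVP in the gas phase, in free energy (harmonic, 1 atm), above the reactant at its lowest located minimum. Changing the standard state gives a barrier of 29.8 kcal/mol at ωB97M-V/def2-TZVP//B3LYP-D3(BJ)/def2-SVP in the gas phase, in free energy (harmonic, 1 M), above the reactant at its lowest located minimum. A separate treatment of the low modes brings a barrier of 29.5 kcal/mol at ωB97M-V/def2-TZVP//B3LYP-D3(BJ)/def2-SVP in the gas phase, in free energy (low modes after Grimme, 1 atm), above the reactant at its lowest located minimum. Its counterpart at the other standard state is a barrier of 29.5 kcal/mol at ωB97M-V/def2-TZVP//B3LYP-D3(BJ)/def2-SVP in the gas phase, in free energy (low modes after Grimme, 1 M), above the reactant at its lowest located minimum.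

Next comes the method itself: with the saddle point and the minima on both sides kept as optimised at B3LYP-D3(BJ)/def2-SVP, the barrier in electronic energy above the reactant at its lowest located minimum in the gas phase comes to 27.3 kcal/mol at B3LYP-D3(BJ)/def2-SVP, 31.0 kcal/mol at B3LYP-D3(BJ)/6-31G(d), 25.7 kcal/mol at PBE0-D3(BJ)/def2-SVP, 31.3 kcal/mol at ωB97X-D/def2-TZVP and 31.4 kcal/mol at ωB97M-V/def2-TZVP. The gaps to the geometry's own method come one at a time. With B3LYP-D3(BJ)/def2-SVP as the reference, B3LYP-D3(BJ)/6-31G(d)//B3LYP-D3(BJ)/def2-SVP gives a barrier, counted from the reactant at its lowest located minimum, that is 3.7 kcal/mol higher, in electronic energy in the gas phase. In the same way, with B3LYP-D3(BJ)/def2-SVP as the reference, PBE0-D3(BJ)/def2-SVP//B3LYP-D3(BJ)/def2-SVP gives a barrier, counted from the reactant at its lowest located minimum, that is 1.6 kcal/mol lower, in electronic energy in the gas phase. Likewise, with B3LYP-D3(BJ)/def2-SVP as the reference, ωB97X-D/def2-TZVP//B3LYP-D3(BJ)/def2-SVP gives a barrier, counted from the reactant at its lowest located minimum, that is 4.0 kcal/mol higher, in electronic energy in the gas phase.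

That leaves where the step leads. The path ends with a 9.8 kcal/mol reaction energy at ωB97M-V/def2-TZVP//B3LYP-D3(BJ)/def2-SVP in the gas phase, in electronic energy, between the minima at the two ends of the path. The end points also show a 9.7 kcal/mol reaction energy at ωB97M-V/def2-TZVP//B3LYP-D3(BJ)/def2-SVP in the gas phase, in electronic energy, between the reactant and the product, each at its lowest located minimum. The geometry's own method gives a 10.0 kcal/mol reaction energy at B3LYP-D3(BJ)/def2-SVP in the gas phase, in electronic energy, between the minima at the two ends of the path. The blind forecast of 11.0 kcal/mol for the reaction energy in electronic energy between the reactant and the product, each at its lowest located minimum at ωB97M-V/def2-TZVP//B3LYP-D3(BJ)/def2-SVP in the gas phase lies 1.3 kcal/mol over the calculated value and counts as a hit.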